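Look first at what sits on the reacting atoms. In `C[N-:1][N+:6]#[C:7]C(F)(F)F` a methyl group stands on N1, the nitrogen with the negative charge, and N1 is bonded to the positively charged N6. N6 has a triple bond to C7, and C7 bears the trifluoromethyl group. In `COC(C[C:9]#[CH:5])OC` the triple bond runs between C9 and C5. What is on C5? A single hydrogen. C9 carries a methylene group, and the methylene is bonded to a carbon with two methoxy groups. Now put the two side by side: `C[N-:1][N+:6]#[C:7]C(F)(F)F.COC(C[C:9]#[CH:5])OC>>COC(C[c:9]1[c:7](C(F)(F)F)[n:6][n:1](C)[cH:5]1)OC`.

The step drawn here, read from left to right, is a 1,3-dipolar cycloaddition of a nitrile imine to an alkyne.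

Which bonds have to form? You can read two off the drawing: C7-C9 forms, and N1-C5 forms. Count the atoms of the ring in the product: N1, N6, C7, C9 and C5, five in all. In the calculation, the reacting atoms at the saddle point also form a ring of five atoms.

Where do the structures come from? The saddle point and the minima on both sides were optimised at B3LYP-D3(BJ)/def2-SVP, and every other level is a single point on those geometries. How high is the barrier at each level, and how far does the number differ from one level to the next? The level is B3LYP-D3(BJ)/def2-SVP in the gas phase and the energies are given in electronic energy, unless something else is named; a barrier is counted from the separated molecules.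

Begin with the single point that changes the basis set alone. Set against B3LYP-D3(BJ)/def2-SVP, B3LYP-D3(BJ)/6-31G(d)//B3LYP-D3(BJ)/def2-SVP lowers the barrier, counted from the separated molecules, by 1.2 kcal/mol, both in electronic energy in the gas phase. Now take the single point with another functional and another basis set. Set against B3LYP-D3(BJ)/def2-SVP, ωB97X-D/6-311+G(d,p)//B3LYP-D3(BJ)/def2-SVP raises the barrier, counted from the separated molecules, by 4.7 kcal/mol, both in electronic energy in the gas phase.

And the barriers themselves? One set of structures, the saddle point and the minima on both sides as optimised at B3LYP-D3(BJ)/def2-SVP, gives a barrier in electronic energy above the separated molecules in the gas phase of 3.7 kcal/mol at B3LYP-D3(BJ)/def2-SVP, 2.5 kcal/mol at B3LYP-D3(BJ)/6-31G(d) and 8.4 kcal/mol at ωB97X-D/6-311+G(d,p).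

What energy separates the two sides of the step? The calculation arrives at a -118.2 kcal/mol reaction energy between the separate, relaxed molecules of the two sides, in electronic energy at B3LYP-D3(BJ)/def2-SVP in the gas phase. Beside it you have a -117.9 kcal/mol reaction energy between the separate, relaxed molecules of the two sides, in electronic energy at B3LYP-D3(BJ)/6-31G(d)//B3LYP-D3(BJ)/def2-SVP in the gas phase. Then comes a -119.4 kcal/mol reaction energy between the separate, relaxed molecules of the two sides, in electronic energy at ωB97X-D/6-311+G(d,p)//B3LYP-D3(BJ)/def2-SVP in the gas phase.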